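Let us put both molecules on the board and read them as drawn. The aldehyde is `C[CH:3]=[O:5]`: the carbonyl carbon C3 carries a methyl group and one hydrogen, and it is doubly bonded to O5. The partner is `C[C:8](C)([O:9]O)[CH3:2]`: C8 is a quaternary carbon bearing three methyl groups and the oxygen O9, and O9 in turn carries the hydroxyl oxygen of the hydroperoxide. We pick one of the methyl carbons, C2, and one of its hydrogens, H2. The products are `C=C(C)C` and `CC(O)OO`.

Now the bookkeeping. O9-C3 forms and H2-O5 forms. C2-H2 breaks and C8-O9 breaks. C3-O5 drops to a single bond, and C8-C2 rises to a double bond. If we trace C3, O5, H2, C2, C8, O9 and return to C3, the reacting atoms form a ring of six atoms at the transition state.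

What would one say with only this drawing? The forecaster reasoned that the hydrogen being moved is an unactivated methyl hydrogen and that the carbon-oxygen bond at C8 is strong, so it expected the cost of a thermal six-centre elimination. The forecaster argued that C2-H2 must lengthen before O5 can take the hydrogen, so C2-H2 should change before H2-O5. The forecaster judged the reaction to be close to thermoneutral, so the transition state should sit in the middle of the path. The forecaster pictured a hydrogen-transfer phase followed by a heavy-atom phase, so the path would run in two stages through one saddle.

Now we walk the path itself, and two conventions come with us. For the energies, the level is B3LYP-D3(BJ)/def2-SVP in the gas phase and the energies are given in electronic energy, unless something else is named; a barrier is counted from the complex of the two partners. For the bonds, the bond orders are of Wiberg's kind, in the IAO basis.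

Where do the four changing bonds stand at the top of the climb? We look at the two oxygen contacts of O9 and at the position of H2 between C2 and O5: 76% into the stretch of the path in which the bonds change, the electronic energy at B3LYP-D3(BJ)/def2-SVP in the gas phase stands at 49.8 kcal/mol above the complex of the two partners; O9-C3 is 1.60 Å long (bond order 0.68), H2-O5 is 1.48 Å long (0.24), C2-H2 is 1.21 Å long (0.63), C8-O9 is 2.13 Å long (0.30). As to where the saddle lies, the transition state comes at 77% of the stretch of the path in which the bonds change. The climb at this geometry comes out as a 49.8 kcal/mol barrier in electronic energy above the complex of the two partners at B3LYP-D3(BJ)/def2-SVP in the gas phase. Beside it, on the same geometry, stands a 54.4 kcal/mol barrier in electronic energy above the complex of the two partners at ωB97M-V/def2-TZVP//B3LYP-D3(BJ)/def2-SVP in the gas phase. On the height, the blind forecast of 40.0 kcal/mol for the barrier in electronic energy above the complex of the two partners at B3LYP-D3(BJ)/def2-SVP in the gas phase came out 9.8 kcal/mol too low.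

Which bond moves when? Along the path O9-C3 changes before H2-O5. For the two bonds to the hydrogen, the blind forecast that C2-H2 would change before H2-O5 along the path does not hold: along the path C2-H2 and H2-O5 change together. The forecast that the path would run in two stages does not hold: along the path the bonds change in one stage.

What remains is the product end of the stretch, where we look at H2 once more and at the gap between C8 and O9: 99% into the stretch of the path in which the bonds change, the electronic energy at B3LYP-D3(BJ)/def2-SVP in the gas phase stands at 28.1 kcal/mol above the complex of the two partners; O9-C3 is 1.46 Å long (bond order 0.89), H2-O5 is 0.98 Å long (0.76), C2-H2 is 1.81 Å long (0.09), C8-O9 is 2.31 Å long (0.05). Concerning the place of the saddle as judged by the bonds, the blind forecast that the transition state would be central holds: judged by how far the bond changes have come, the transition state is central.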